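A: Start at the reactant end, with `C[S@:3](=[O:7])[S:9][CH2:6]c1ccc(F)cc1`. The sulfur S3 carries a methyl group and the oxygen O7, and it is joined to a second sulfur, S9. S9 is joined to the carbon C6, and C6 bears a para-fluorophenyl ring and the hydrogen H6.

B: And the step as drawn?

A: It is `C[S@:3](=[O:7])[S:9][CH2:6]c1ccc(F)cc1>>C[S:3][OH:7].Fc1ccc([CH:6]=[S:9])cc1`.

A: The step drawn here, read from left to right, is a syn elimination of a thiosulfinate over five centres, giving a thiocarbonyl compound and a sulfenic acid.

B: Which bonds have to change?

A: H6-O7 forms, while H6-C6 and S9-S3 break. In the drawing, C6-S9 rises to a double bond and S3-O7 drops to a single bond. H6 ends on O7 in `CSO`, and C6 and S9 leave as `Fc1ccc(C=S)cc1`.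

B: What shape do the reacting atoms take at the transition state?

A: They form a ring of five atoms: H6, C6, S9, S3 and O7.

B: Then follow the path. What are the conventions?

A: Two of them: read every energy as electronic energy at B3LYP-D3(BJ)/def2-SVP in the gas phase unless the sentence names something else, and every barrier as measured from the minimum at the reactant end of the path. Also, by bond order is meant the Wiberg bond order in the IAO basis, by charge the IAO charge.

B: Take the three drawn bonds, H6-O7, H6-C6 and S9-S3, and give me a point on the climb.

A: 26% into the stretch of the path in which the bonds change, the electronic energy at B3LYP-D3(BJ)/def2-SVP in the gas phase stands at 7.7 kcal/mol above the minimum at the reactant end of the path; H6-O7 is 1.65 Å long (bond order 0.13), H6-C6 is 1.13 Å long (0.79), S9-S3 is 2.48 Å long (0.61).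

B: Where does the transition state lie?

A: In the calculation, the transition state lies at 48% of the stretch of the path in which the bonds change.

B: How far have the three bonds come there on average?

A: The three forming and breaking bonds have made 50% of their change in bond order at the transition state, on average: by that measure (under 40% early, over 60% late) it is central; where it lies on the way, in per cent of the stretch, is another measure.

B: How high is that saddle point?

A: The computed climb comes out as a 13.9 kcal/mol barrier at B3LYP-D3(BJ)/def2-SVP in the gas phase, in electronic energy, above the minimum at the reactant end of the path, with a 24.8 kcal/mol barrier at ωB97M-V/def2-TZVP//B3LYP-D3(BJ)/def2-SVP in the gas phase, in electronic energy, above the minimum at the reactant end of the path beside it.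

B: Do H6-C6 and H6-O7 change together, or one after the other?

A: Along the path H6-C6 and H6-O7 change together.

B: And how does S9-S3 stand beside H6-O7 at the transition state?

A: At the transition state, H6-O7 and S9-S3 are about equally far along. Along the path the bonds change in one stage.

B: Back to the path. Look again at H6-O7, H6-C6 and S9-S3.

A: 50% into the stretch of the path in which the bonds change, the electronic energy at B3LYP-D3(BJ)/def2-SVP in the gas phase stands at 13.2 kcal/mol above the minimum at the reactant end of the path; H6-O7 is 1.15 Å long (bond order 0.54), H6-C6 is 1.45 Å long (0.34), S9-S3 is 2.56 Å long (0.39). The path goes on beyond the point at 50% of that stretch: the energy there is still 10.7 kcal/mol above the minimum at the product end of the path. The calculation gives a 2.5 kcal/mol reaction energy at B3LYP-D3(BJ)/def2-SVP in the gas phase, in electronic energy, between the minima at the two ends of the path. The def2-SVP basis is too small for the bonds of oxidised sulfur. With the geometries unchanged, a better level, ωB97M-V/def2-TZVP, gives this step a reaction energy of +13.2 kcal/mol.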